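`CC(C)C/[C:7](C)=[S+:2]/[O-:5].CC(=O)[C:3]#[CH:1]`

C7 of `CC(C)C/[C:7](C)=[S+:2]/[O-:5]` carries a methyl group and an isobutyl group and is doubly bonded to S2. S2 bears a formal positive charge and holds O5, which bears a formal negative charge. In `CC(=O)[C:3]#[CH:1]` a triple bond joins C3, which carries an acetyl group, to C1, which carries a hydrogen. The two molecules end up as `CC(=O)[C:3]1=[CH:1][O:5][S:2][C@@:7]1(C)CC(C)C`, with a ring of five atoms: C3, C1, O5, S2 and C7.

Two bonds form, C7-C3 and O5-C1. C7-S2 drops to a single bond, and C3-C1 drops to a double bond. The step drawn here, read from left to right, is a 1,3-dipolar cycloaddition of a sulfine (a thiocarbonyl oxide) to an alkyne.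

How high is the saddle point on the way to that ring, and can one number say it? A height needs a convention: barriers are counted from the separated molecules; unless something else is named they are given in electronic energy, in the gas phase, at ωB97M-V/def2-TZVP//B3LYP-D3(BJ)/def2-SVP. On that footing the step has a barrier in electronic energy above the separated molecules at ωB97M-V/def2-TZVP//B3LYP-D3(BJ)/def2-SVP in the gas phase that comes to 17.1 kcal/mol.

What happens once the vibrations of the molecules enter the count? The first term to add is the zero-point energy. With it, the step has a barrier in electronic energy with zero-point energy above the separated molecules at ωB97M-V/def2-TZVP//B3LYP-D3(BJ)/def2-SVP in the gas phase that comes to 18.4 kcal/mol.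

Does passing to enthalpy change the height again? The calculation arrives at a barrier in enthalpy above the separated molecules at ωB97M-V/def2-TZVP//B3LYP-D3(BJ)/def2-SVP in the gas phase that comes to 17.7 kcal/mol. Set side by side, going from electronic energy to enthalpy at B3LYP-D3(BJ)/def2-SVP in the gas phase moves the barrier, counted from the separated molecules, by 0.6 kcal/mol, which counts as about the same.

How high does the saddle point stand in free energy? The harmonic count gives a barrier in free energy (harmonic, 1 atm) above the separated molecules at ωB97M-V/def2-TZVP//B3LYP-D3(BJ)/def2-SVP in the gas phase that comes to 31.5 kcal/mol. Going from electronic energy to free energy (harmonic, 1 atm) at B3LYP-D3(BJ)/def2-SVP in the gas phase raises the barrier, counted from the separated molecules, by 14.4 kcal/mol.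

What does the treatment of the low modes do to that free energy? Handled after Grimme, they give a barrier in free energy (low modes after Grimme, 1 atm) above the separated molecules at ωB97M-V/def2-TZVP//B3LYP-D3(BJ)/def2-SVP in the gas phase that comes to 32.4 kcal/mol. Going from electronic energy to free energy (low modes after Grimme, 1 atm) at B3LYP-D3(BJ)/def2-SVP in the gas phase raises the barrier, counted from the separated molecules, by 15.3 kcal/mol.

One question remains: which standard state? The standard state of a free energy for dissolved molecules is the reference concentration at which each species is counted, a molar scale in place of a gas pressure. On that scale the step has a barrier in free energy (harmonic, 1 M) above the separated molecules at ωB97M-V/def2-TZVP//B3LYP-D3(BJ)/def2-SVP in the gas phase that comes to 29.6 kcal/mol. The last entry of the series is a barrier in free energy (low modes after Grimme, 1 M) above the separated molecules at ωB97M-V/def2-TZVP//B3LYP-D3(BJ)/def2-SVP in the gas phase that comes to 30.5 kcal/mol.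

Where does the step lead?

The step has a reaction energy of -56.2 kcal/mol in electronic energy between the minima at the two ends of the path at B3LYP-D3(BJ)/def2-SVP in the gas phase.

The path ends with a reaction energy of -46.6 kcal/mol in electronic energy between the minima at the two ends of the path at ωB97M-V/def2-TZVP//B3LYP-D3(BJ)/def2-SVP in the gas phase.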